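`COC(=O)C[C:1]#[N+:6][S-:9].NC(=O)[CH:5]=[CH2:7]`

Look at what is drawn, class. The reactant common to both reactions, `COC(=O)C[C:1]#[N+:6][S-:9]`, carries an ester group, a methylene and then the chain C1, N6, S9, with a formal positive charge on N6 and a formal negative charge on S9. You meet it with an alkene that has a bare methylene end, C7, and a substituted end, C5. Here is the carbamoyl case: `COC(=O)C[C:1]#[N+:6][S-:9].NC(=O)[CH:5]=[CH2:7]>>COC(=O)C[C:1]1=[N:6][S:9][CH2:7][C@H:5]1C(N)=O`. And here is the methylthio case: `COC(=O)C[C:1]#[N+:6][S-:9].CS[CH:5]=[CH2:7]>>COC(=O)C[C:1]1=[N:6][S:9][CH2:7][C@@H:5]1SC`. What must happen in both? C1-C5 forms and S9-C7 forms. The product `COC(=O)CC1=NSC[C@H]1C(N)=O` has a five-membered ring.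

Where does the one change sit? The carbamoyl group and the methylthio group each stand directly on C5, an atom that gains a bond, and C7 is its neighbour. That leaves you with open questions. How high is the barrier in each member? Does the bond at C5 look different from one member to the other? And what about the bond at the other end, S9-C7?

Energies come next, and you need the convention: the level is ωB97M-V/def2-TZVP//B3LYP-D3(BJ)/def2-SVP in the gas phase and the energies are given in electronic energy, unless something else is named; a barrier is counted from the separated molecules. What does the swap of groups do? From the methylthio member to the carbamoyl member the barrier in electronic energy above the separated molecules at ωB97M-V/def2-TZVP//B3LYP-D3(BJ)/def2-SVP in the gas phase goes down by 8.1 kcal/mol, from 9.2 kcal/mol to 1.1 kcal/mol.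

Now open up each transition state. For the bonds, you need one definition: the bond orders are of Wiberg's kind, in the IAO basis, at B3LYP-D3(BJ)/def2-SVP. Begin at C5, where the group sits, with C1-C5. The two members are about the same in the C1-C5 distance and the mean share of their change in bond order that the two forming bonds have made, all at the transition state. Now cross to the other end of the alkene and take S9-C7. S9-C7 at the transition state of the methylthio member, 2.70 Å, is longer than that bond at the transition state of the carbamoyl member, 2.65 Å. Within each member, how do the two new bonds stand relative to each other? At the transition state of the carbamoyl member, S9-C7 and C1-C5 are about equally far along, and S9-C7 and C1-C5 are about equally far along at the transition state of the methylthio member. How evenly do they change? The synchronicity at the transition state of the carbamoyl member, 0.92, is smaller than that at the transition state of the methylthio member, 0.98. Where on the path does each saddle point lie? The transition state is early in both members.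

And where does the step end, once the ring is closed? The reaction energy in electronic energy between the separate, relaxed molecules of the two sides at ωB97M-V/def2-TZVP//B3LYP-D3(BJ)/def2-SVP in the gas phase for the carbamoyl member, -57.2 kcal/mol, is lower than that for the methylthio member, -54.7 kcal/mol. Finally, take a second look at the barrier of each member: the barrier in electronic energy above the separated molecules at B3LYP-D3(BJ)/def2-SVP in the gas phase for the methylthio member, 3.4 kcal/mol, is higher than that for the carbamoyl member, -4.0 kcal/mol.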